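`FC(F)(F)[CH:2]=[CH2:4].C[C:8](=[O:1])[O:9][OH:6]`

Three bonds have to be made and two broken, C4-O6, C2-O6 and H6-O1 on the one side, O6-H6 and O6-O9 on the other, in the reaction as drawn: `FC(F)(F)[CH:2]=[CH2:4].C[C:8](=[O:1])[O:9][OH:6]>>FC(F)(F)[C@@H:2]1[CH2:4][O:6]1.C[C:8]([OH:1])=[O:9]`. As drawn, from left to right, this step is an epoxidation of an alkene by a peracid (the Prilezhaev reaction). The alkene, `[CH2:4]=[CH:2]C(F)(F)F`, is a three-carbon chain whose double bond joins C2 and C4. C2 carries one hydrogen and a trifluoromethyl group, and C4 is a methylene end with two hydrogens. The peracid, `C[C:8](=[O:1])[O:9][OH:6]`, has a methyl group on C8; C8 also holds O1 by a double bond and O9 by a single bond. O9 is linked to O6, and O6 bears H6, so O6 is the terminal oxygen of the peroxide unit. Both new carbon-oxygen bonds end on O6: C4-O6 and C2-O6 form at the two alkene carbons, and C4-C2 drops to a single bond. O6-O9 breaks, which separates O6 from the rest of the peracid. O6-H6 breaks as well, and H6-O1 forms at the carbonyl oxygen of the peracid. C8-O1 drops to a single bond, and O9-C8 rises to a double bond. The first product, `FC(F)(F)[C@@H:2]1[CH2:4][O:6]1`, has a new three-membered ring of C2, C4 and O6; C2 bears the trifluoromethyl group and one hydrogen, and it is a stereocentre drawn in one configuration, while C4 is a ring methylene. The second product, `C[C:8](=[O:9])[OH:1]`, is a carboxylic acid with the former H6 on O1 and with O9 as its carbonyl oxygen. Gas phase, electronic energies, barriers from the separated molecules; the geometries come from B3LYP-D3(BJ)/def2-SVP. 33.4 kcal/mol at M06-2X/def2-TZVP, 29.4 kcal/mol at ωB97M-V/def2-TZVP: this step's barrier moves by -4.0 kcal/mol between the two. Over 149 steps of the class, computed alike, that change has a median of -3.9 kcal/mol; its middle eight tenths run from -4.4 kcal/mol to -3.1 kcal/mol: this step lies inside that span. Add the class's median to a barrier at M06-2X/def2-TZVP: in eight of ten or more of these steps the sum lay within 0.8 kcal/mol of the barrier at ωB97M-V/def2-TZVP; on a next step of the class allow for as much. Tried on this step: 29.5 kcal/mol expected, 29.4 kcal/mol found at ωB97M-V/def2-TZVP: off by 0.1 kcal/mol, inside the allowance.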